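Consider the ring closure `C/[CH:5]=[C:8](/O)[N:9]=[CH2:3]>>C[C@H:5]1[CH2:3][N:9]=[C:8]1O`. How high is the barrier of this step, and how far apart are C5 and C3 at the transition state? Barriers are counted from the reactant as the data set optimised it on its own; unless something else is named they are given in electronic energy, in the gas phase, at B3LYP-D3/TZVP. The energies are the RGD1 data set's own, at B3LYP-D3/TZVP; the set assigned the saddle point to this reaction with a trained classifier and reports no path followed from it at a DFT level; bond orders and charges are ours, at B3LYP-D3(BJ)/def2-SVP on the data set's geometries.

The solution begins with the drawn structures. The reactant is an open chain of four reacting atoms: the methylene carbon C3 is doubly bonded to N9, N9 is singly bonded to C8, and C8, which bears the hydroxyl group, is doubly bonded to C5, which bears a methyl group. In the product C5 and C3 are bonded to each other, so a ring of four atoms is closed, made up of C5, C3, N9 and C8. The new bond is C5-C3. Within the chain the drawn multiple bonds change place. C8-C5 drops to a single bond. C8-N9 rises to a double bond. C3-N9 drops to a single bond. All four changes lie within the one ring of four reacting atoms, and that ring is also the shape of the transition state.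

What remains open is a matter of degree. How close have the two chain termini come at the saddle point? The calculation gives C5-C3 at 2.21 Å at the transition state. How much bonding does that separation carry? Here a definition is needed: the charges are IAO charges and the bond orders are of Wiberg's kind, in the IAO basis, at B3LYP-D3(BJ)/def2-SVP on the data set's geometries. On that footing the calculation gives a bond order of 0.55 for C5-C3 at the transition state, and C5-C3 has made 51% of its change in bond order. What has become of the three bonds of the chain in the same picture? The calculation gives a bond order of 1.27 for C8-C5, a bond order of 1.47 for C8-N9 and a bond order of 1.36 for C3-N9. Where, then, does the saddle point stand between the two sides? By the calculation, the transition state is central. Do the two carbon atoms that join carry charge there? The calculation assigns a charge of -0.21 e on C5 at the transition state and a charge of -0.09 e on C3.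

The energetic question comes next: what does closing the ring cost? The calculation gives a 40.1 kcal/mol barrier in electronic energy at B3LYP-D3/TZVP in the gas phase (above the reactant as the data set optimised it on its own). How do open chain and ring compare in energy? The calculation gives a reaction energy of -0.6 kcal/mol in electronic energy at B3LYP-D3/TZVP in the gas phase (between the molecules of the two sides, each as the data set optimised it on its own). For the ring opening, the back reaction, it gives a 40.7 kcal/mol reverse barrier in electronic energy at B3LYP-D3/TZVP in the gas phase (above the product as the data set optimised it on its own).

In short: a barrier of 40.1 kcal/mol in electronic energy at B3LYP-D3/TZVP in the gas phase (above the reactant as the data set optimised it on its own); C5-C3 at 2.21 Å at the transition state.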